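`Br[C:7]([CH:6]=[CH2:1])=[CH2:4].CC(=O)OC[CH:3]=[O:2]`

What happens to the barrier of this step when the same structures are taken to other levels of theory?

Let us go slowly and begin with the ring in which the bonds change: at the saddle point it holds six atoms, C1, C6, C7, C4, C3 and O2, in this reaction: `Br[C:7]([CH:6]=[CH2:1])=[CH2:4].CC(=O)OC[CH:3]=[O:2]>>CC(=O)OC[C@H:3]1[CH2:4][C:7](Br)=[CH:6][CH2:1][O:2]1`. The step drawn here, read from left to right, is a hetero-Diels-Alder reaction of a diene with a heterodienophile. Read the drawing from left to right. C3 carries the acetoxymethyl group, and C7 carries the bromine. Two bonds form: C4-C3 and C1-O2. C3-O2 drops to a single bond, C4-C7 drops to a single bond, C6-C1 drops to a single bond, and C7-C6 rises to a double bond. The transition state is endo, with acetoxymethyl as the reference group.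

The saddle point and the minima on both sides were optimised at B3LYP-D3(BJ)/def2-SVP, and every other level is a single point on those geometries. Two questions are open. How high is the barrier at each level? How far does each level differ from the geometry's own? What follows is electronic energy at B3LYP-D3(BJ)/def2-SVP in the gas phase, with each barrier counted from the separated molecules, wherever nothing else is named.

Take the shifts first. Two of the other levels share their functional's name with the geometry's own level, and they open the round. To begin, in electronic energy in the gas phase, the change from B3LYP-D3(BJ)/def2-SVP to B3LYP/6-31G(d)//B3LYP-D3(BJ)/def2-SVP raises the barrier, counted from the separated molecules, by 7.3 kcal/mol (this shift includes the effect of dropping the dispersion correction). Next, in electronic energy in the gas phase, the change from B3LYP-D3(BJ)/def2-SVP to B3LYP-D3(BJ)/def2-TZVP//B3LYP-D3(BJ)/def2-SVP raises the barrier, counted from the separated molecules, by 3.8 kcal/mol. The remaining three levels carry other functionals. Here the first case is this: in electronic energy in the gas phase, the change from B3LYP-D3(BJ)/def2-SVP to M06-2X/6-31G(d)//B3LYP-D3(BJ)/def2-SVP raises the barrier, counted from the separated molecules, by 1.9 kcal/mol. Then, in electronic energy in the gas phase, the change from B3LYP-D3(BJ)/def2-SVP to PBE0-D3(BJ)/def2-TZVP//B3LYP-D3(BJ)/def2-SVP moves the barrier, counted from the separated molecules, by 0.9 kcal/mol: the two values count as about the same. To close the round, in electronic energy in the gas phase, the change from B3LYP-D3(BJ)/def2-SVP to ωB97X-D/def2-TZVP//B3LYP-D3(BJ)/def2-SVP raises the barrier, counted from the separated molecules, by 6.8 kcal/mol.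

What, then, are the barriers themselves, taken in the same order? With the saddle point and the minima on both sides kept as optimised at B3LYP-D3(BJ)/def2-SVP, the barrier in electronic energy above the separated molecules in the gas phase comes to 17.0 kcal/mol at B3LYP-D3(BJ)/def2-SVP, 24.3 kcal/mol at B3LYP/6-31G(d), 20.8 kcal/mol at B3LYP-D3(BJ)/def2-TZVP, 18.9 kcal/mol at M06-2X/6-31G(d), 17.9 kcal/mol at PBE0-D3(BJ)/def2-TZVP and 23.8 kcal/mol at ωB97X-D/def2-TZVP.

Now the reaction energies, in that order again, for the same two sides of the drawing. First comes a -30.9 kcal/mol reaction energy at B3LYP-D3(BJ)/def2-SVP in the gas phase, in electronic energy, between the separate, relaxed molecules of the two sides. Then comes a -21.9 kcal/mol reaction energy at B3LYP/6-31G(d)//B3LYP-D3(BJ)/def2-SVP in the gas phase, in electronic energy, between the separate, relaxed molecules of the two sides, and beside it stands a -22.7 kcal/mol reaction energy at B3LYP-D3(BJ)/def2-TZVP//B3LYP-D3(BJ)/def2-SVP in the gas phase, in electronic energy, between the separate, relaxed molecules of the two sides. Next comes a -36.5 kcal/mol reaction energy at M06-2X/6-31G(d)//B3LYP-D3(BJ)/def2-SVP in the gas phase, in electronic energy, between the separate, relaxed molecules of the two sides. The last two are a -32.4 kcal/mol reaction energy at PBE0-D3(BJ)/def2-TZVP//B3LYP-D3(BJ)/def2-SVP in the gas phase, in electronic energy, between the separate, relaxed molecules of the two sides and a -28.8 kcal/mol reaction energy at ωB97X-D/def2-TZVP//B3LYP-D3(BJ)/def2-SVP in the gas phase, in electronic energy, between the separate, relaxed molecules of the two sides.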